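A: The problem as set. Take the step `C1O[C@H:8]1[O+:3]=[C-:7][NH2:2]>>C1O[C@H:8]1[C:7](=[O:3])[NH2:2]`. On the convention of the answer: the level is ωB97X-D3/def2-TZVP in the gas phase and the energies are given in electronic energy, unless something else is named; a barrier is counted from the reactant as the data set optimised it. The energies at ωB97X-D3/def2-TZVP are those of the data set of Grambow, Pattanaik and Green; the set checked that the motion of the imaginary mode fits the bonds that change and reports no path followed down from the saddle point; bond orders, charges and any energy named at B3LYP-D3(BJ)/def2-SVP are ours, on the data set's geometries. The data set lists this step in the opposite direction: the side told here as the reactant is the one that it lists as the product, and the barrier told here is counted from the data set's own energies of the saddle point and of that side. Wanted are the height of the barrier and the two distances O3-C8 and C7-C8 at the transition state.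

B: Begin with the drawing. What is bonded to what?

A: In the reactant C7 carries the amino nitrogen N2 and the oxygen O3, and nothing else. O3 is drawn with a positive formal charge, C7 with a negative one. O3 also holds C8, a carbon of the three-membered ring with oxygen in it. In the product C8 sits on C7, and O3 is the oxygen of a carbonyl group.

B: So which bonds change?

A: O3-C8 breaks and C7-C8 forms. The small ring is the same on both sides. The reacting atoms C7, O3 and C8 form a ring of three atoms at the transition state.

B: What would one say about the height with no computer at hand?

A: The forecaster reasoned that C7 is a carbene centre fed by the lone pairs of both N2 and O3. It argued that such a centre would accept a migrating group only reluctantly, because the support from O3 would be lost before the new bond could pay for it. The forecaster judged that C8 would carry partial positive character poorly. It expected the gain from the amide to appear only behind the saddle point.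

B: And the calculation?

A: For the climb the calculation gives a barrier of 51.6 kcal/mol in electronic energy at ωB97X-D3/def2-TZVP in the gas phase (above the reactant as the data set optimised it). On the height: the blind forecast of 35.0 kcal/mol for the barrier in electronic energy at ωB97X-D3/def2-TZVP in the gas phase (above the reactant as the data set optimised it) was 16.6 kcal/mol too low.

B: How do the two sides compare in energy?

A: The calculation gives a reaction energy in electronic energy at ωB97X-D3/def2-TZVP in the gas phase (between the two sides as the data set optimised them) that comes to -49.0 kcal/mol. For the way back it gives a reverse barrier in electronic energy at ωB97X-D3/def2-TZVP in the gas phase (above the product as the data set optimised it) that comes to 100.6 kcal/mol.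

B: Now the triangle. What shape was pictured?

A: The forecaster pictured C8 bridging O3 and C7 in a roughly isosceles triangle. It expected the breaking bond to be stretched from a normal single bond, and it expected the forming bond to be the longer of the two.

B: What are the fixed marks for the two bonds?

A: The calculation gives an O3-C8 distance of 1.39 Å in the reactant as the data set optimised it. For the new bond it gives a C7-C8 distance of 1.51 Å in the product as the data set optimised it. The saddle point shows O3-C8 at 1.72 Å and C7-C8 at 1.79 Å at the transition state.

B: The verdicts, bond by bond?

A: On the breaking bond: the forecast of 1.85 Å for O3-C8 was 0.13 Å too long, which counts as a hit. On the forming bond: the forecast of 2.05 Å for C7-C8 was 0.26 Å too long.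

B: How far has each bond changed at that point?

A: A word on the measures: charges are IAO charges and bond orders are Wiberg bond orders in the IAO basis, at B3LYP-D3(BJ)/def2-SVP on the data set's geometries. The saddle point has an O3-C8 bond order of 0.45 at the transition state and a C7-C8 bond order of 0.53. On the shares: O3-C8 stands at 56% of its change in bond order, and C7-C8 stands at 55% of its change in bond order. On where that places it: the saddle point is central.

B: And the two bonds of C7 that stay?

A: There the calculation gives a C7-O3 bond order of 1.39 at the transition state and an N2-C7 bond order of 1.40.

B: Is the point a proper saddle?

A: It has a single imaginary frequency of 801i cm-1.

Answer: a barrier of 51.6 kcal/mol in electronic energy at ωB97X-D3/def2-TZVP in the gas phase (above the reactant as the data set optimised it); O3-C8 at 1.72 Å and C7-C8 at 1.79 Å at the transition state.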